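What is the barrier of the step `CC(C)(C)[C:3]1=[CH:9][N:5](C)[C:2](=[O:6])[C:4]1=O>>CC(C)(C)[C:3](/[CH:9]=[N:5]/C)=[C:4]=O.[C-:2]#[O+:6]`, and how does the quoted number vary with the kind of energy, the level and the medium?

The reactant has a five-membered ring. C2 carries O6 as a carbonyl group and is bonded to N5 and C4. N5 bears a methyl group, C4 bears the second carbonyl oxygen, and C3 bears a tert-butyl group and is double-bonded to C9. N5-C2 and C2-C4 break, so C2 leaves with O6 as carbon monoxide. The step drawn here, read from left to right, is a loss of carbon monoxide from a pyrrole-2,3-dione to an imidoylketene. In the open chain N5-C9 rises to a double bond, C3-C9 drops to a single bond and C4-C3 rises to a double bond.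

From these structures the forecaster reasoned that the two neighbouring carbonyl groups would form an unfavourable pairing. The forecaster reasoned that the transition state must stretch two bonds at once. It reasoned that the departing fragment would become strongly bound only as it leaves. On the energy of the whole step, the forecaster judged that the strong triple bond of carbon monoxide and the conjugated product would repay the two lost sigma bonds only in part.

For the numbers, the level is ωB97M-V/def2-TZVP//B3LYP-D3(BJ)/def2-SVP in the gas phase, the energies are given in electronic energy and a barrier is counted from the reactant at its lowest located minimum, unless something else is named. The calculation finds a barrier of 46.6 kcal/mol at ωB97M-V/def2-TZVP//B3LYP-D3(BJ)/def2-SVP in the gas phase, in electronic energy, above the reactant at its lowest located minimum. For the height of the step, the blind forecast of 36.0 kcal/mol for the barrier in electronic energy above the reactant at its lowest located minimum at ωB97M-V/def2-TZVP//B3LYP-D3(BJ)/def2-SVP in the gas phase lies 10.6 kcal/mol under the calculated value.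

Now the kinds of energy, for the same saddle point. Zero-point energy brings a barrier of 43.1 kcal/mol at ωB97M-V/def2-TZVP//B3LYP-D3(BJ)/def2-SVP in the gas phase, in electronic energy with zero-point energy, above the reactant at its lowest located minimum. Enthalpy brings a barrier of 44.0 kcal/mol at ωB97M-V/def2-TZVP//B3LYP-D3(BJ)/def2-SVP in the gas phase, in enthalpy, above the reactant at its lowest located minimum.

The free energy of activation is the free energy of the saddle point minus that of the reactant, the quantity that enters the rate of the step.

With harmonic modes the step has a barrier of 41.3 kcal/mol at ωB97M-V/def2-TZVP//B3LYP-D3(BJ)/def2-SVP in the gas phase, in free energy (harmonic, 1 atm), above the reactant at its lowest located minimum. The other standard state gives a barrier of 41.3 kcal/mol at ωB97M-V/def2-TZVP//B3LYP-D3(BJ)/def2-SVP in the gas phase, in free energy (harmonic, 1 M), above the reactant at its lowest located minimum. With the low modes treated apart, the calculation has a barrier of 42.0 kcal/mol at ωB97M-V/def2-TZVP//B3LYP-D3(BJ)/def2-SVP in the gas phase, in free energy (low modes after Grimme, 1 atm), above the reactant at its lowest located minimum. The same treatment at the other standard state yields a barrier of 42.0 kcal/mol at ωB97M-V/def2-TZVP//B3LYP-D3(BJ)/def2-SVP in the gas phase, in free energy (low modes after Grimme, 1 M), above the reactant at its lowest located minimum.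

Next come the other levels. On the geometries optimised at B3LYP-D3(BJ)/def2-SVP, the saddle point's and those of the minima on both sides, the barrier in electronic energy above the reactant at its lowest located minimum in the gas phase comes to 48.6 kcal/mol at B3LYP-D3(BJ)/def2-SVP, 46.5 kcal/mol at M06-2X/def2-TZVP, 50.3 kcal/mol at ωB97X-D/6-311+G(d,p), 55.7 kcal/mol at ωB97X-D/def2-SVP and 46.6 kcal/mol at ωB97M-V/def2-TZVP. Set against B3LYP-D3(BJ)/def2-SVP, M06-2X/def2-TZVP//B3LYP-D3(BJ)/def2-SVP lowers the barrier, counted from the reactant at its lowest located minimum, by 2.1 kcal/mol; both barriers are in electronic energy in the gas phase. Set against B3LYP-D3(BJ)/def2-SVP, ωB97X-D/6-311+G(d,p)//B3LYP-D3(BJ)/def2-SVP raises the barrier, counted from the reactant at its lowest located minimum, by 1.7 kcal/mol; both barriers are in electronic energy in the gas phase. Set against B3LYP-D3(BJ)/def2-SVP, ωB97X-D/def2-SVP//B3LYP-D3(BJ)/def2-SVP raises the barrier, counted from the reactant at its lowest located minimum, by 7.1 kcal/mol; both barriers are in electronic energy in the gas phase.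

The barrier, counted from the reactant at its lowest located minimum, rises by 2.7 kcal/mol on the way from the gas phase into a conductor-like polarizable continuum model of toluene, at B3LYP-D3(BJ)/def2-SVP, in electronic energy, and the barrier, counted from the reactant at its lowest located minimum, rises by 4.0 kcal/mol on the way from the gas phase into the SMD (solvation model based on density) continuum model of toluene, at B3LYP-D3(BJ)/def2-SVP, in electronic energy. The barrier, counted from the reactant at its lowest located minimum, rises by 5.0 kcal/mol on the way from the gas phase into a conductor-like polarizable continuum model of acetonitrile, at B3LYP-D3(BJ)/def2-SVP, in electronic energy, and the barrier, counted from the reactant at its lowest located minimum, rises by 6.4 kcal/mol on the way from the gas phase into the SMD (solvation model based on density) continuum model of acetonitrile, at B3LYP-D3(BJ)/def2-SVP, in electronic energy.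

The path ends at a reaction energy of 29.1 kcal/mol at ωB97M-V/def2-TZVP//B3LYP-D3(BJ)/def2-SVP in the gas phase, in electronic energy, between the minima at the two ends of the path. The separated molecules stand at a reaction energy of 29.9 kcal/mol at ωB97M-V/def2-TZVP//B3LYP-D3(BJ)/def2-SVP in the gas phase, in electronic energy, between the separate, relaxed molecules of the two sides. The geometry level itself has a reaction energy of 37.9 kcal/mol at B3LYP-D3(BJ)/def2-SVP in the gas phase, in electronic energy, between the minima at the two ends of the path. The blind forecast of 6.0 kcal/mol for the reaction energy in electronic energy between the separate, relaxed molecules of the two sides at ωB97M-V/def2-TZVP//B3LYP-D3(BJ)/def2-SVP in the gas phase lies 23.9 kcal/mol under the calculated value.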